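The question is which bonds change in the step `C=[N:2][C:9](C)(O)[O:6][CH3:8]>>C[C:9](O)=[O:6].C=[N:2][CH3:8]`, and what the calculation says of its barrier and of a next step of its kind. The bonds that change in this step: a carbon-nitrogen bond forms, a carbon-nitrogen bond breaks, a carbon-oxygen bond breaks and a carbon-oxygen single bond becomes a double bond; the members of its class, steps that start from one molecule, drawn from two public data sets and recomputed here, share this pattern. The class takes in which changing bonds share an atom and leaves out all else in a structure; in size the members go up to 10 non-hydrogen atoms. C8-N2 has to be made, C8-O6 and C9-N2 have to be broken, and C9-O6 rises to a double bond. The reactant is one open-chain molecule built round C9, a saturated carbon with four single bonds: to N2, to O6, to a methyl group and to a hydroxyl group. N2 is an imine nitrogen: it carries a double bond to a methylene carbon and a single bond to C9, and it bears no hydrogen. O6 links C9 to C8, and C8 is the carbon of a methyl group with its three hydrogens. At the saddle point the reacting atoms N2, C9, O6 and C8 form a ring of four atoms. The step gives two molecules. One is acetic acid, in which C9 now bears a double bond to O6 beside its methyl and hydroxyl groups. The other is an imine in which N2 now bears the methyl group of C8.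

Barriers from the minimum at the reactant end of the path, in electronic energy, in the gas phase, on geometries optimised at B3LYP-D3(BJ)/def2-SVP. -3.9 kcal/mol: by so much this step's barrier moves from M06-2X/def2-TZVP, 72.6 kcal/mol, to ωB97M-V/def2-TZVP, 68.7 kcal/mol. Its class, 128 steps computed alike, has a median of -2.5 kcal/mol for that change, with eight of ten from -3.8 kcal/mol to -1.5 kcal/mol: this step lies under the lower end of that span. What carries over to a next step computed alike is the barrier at M06-2X/def2-TZVP plus the class's median, with an allowance of 1.3 kcal/mol, as an estimate of the barrier at ωB97M-V/def2-TZVP: of the steps counted, eight of ten or more bear that out. This step's own barriers, 72.6 kcal/mol at M06-2X/def2-TZVP and 68.7 kcal/mol at ωB97M-V/def2-TZVP, differ by 3.9 kcal/mol; with the median added the sum reads 70.1 kcal/mol and misses by 1.4 kcal/mol: outside the allowance. The 128 steps counted include this step.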